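`[H]/[N:5]=[C:8]1/[C:1](N)=[C:3](O)C[N:7]1C`

Four atoms make up the ring in which the bonds change: N7, C8, C1 and C3. Before trusting any story about them, it pays to read the drawn structures slowly. The reactant is `[H]/[N:5]=[C:8]1/[C:1](N)=[C:3](O)C[N:7]1C`, a five-membered ring in which N7 carries a methyl group and is bonded to C8 on one side and to a methylene carbon on the other. C8 holds the exocyclic imine nitrogen N5. C1 bears an amino group, and C3 bears a hydroxyl group and is joined to the same methylene carbon. The product is `C[N:7]1C[C:3]1(O)[C:1](N)=[C:8]=[NH:5]`. Here N7, the methylene carbon and C3 make a three-membered ring, and the chain C1, C8, N5 hangs from C3 outside it.

What must happen to get from one to the other? The bond N7-C8 breaks. The bond N7-C3 forms. The nitrogen thus passes from one end of the three-carbon unit to the other end, and the five-membered ring is lost while the small ring closes. In the drawn structures C3-C1 drops to a single bond and C8-C1 rises to a double bond.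

That leaves the questions which a drawing cannot answer. How high is the climb? Where on the path does the transition state lie? Does the path have a resting place between the two ends? And how do the two bonds to N7 stand relative to each other at the top?

Two conventions have to be fixed, or the numbers mean nothing. For energies, the level is B3LYP-D3(BJ)/def2-SVP in the gas phase and the energies are given in electronic energy, unless something else is named; a barrier is counted from the minimum at the reactant end of the path. For the bonds, by bond order is meant the Wiberg bond order in the IAO basis, by charge the IAO charge.

Now to the path, starting from the reactant end. What has to be known there is where N7 stands between its two carbon partners, and what that position costs. The calculation gives that at 26% of the stretch of the path in which the bonds change the electronic energy at B3LYP-D3(BJ)/def2-SVP in the gas phase is 36.5 kcal/mol above the minimum at the reactant end of the path, with N7-C3 at 2.28 Å (bond order 0.02), N7-C8 at 1.48 Å (0.97).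

The next thing to ask is whether anything interrupts the way; the calculation gives that the path runs in one stage. As for the top, the transition state comes at 71% of the stretch of the path in which the bonds change, and judged by how far the bond changes have come, the transition state is late. The two bonds to N7 can be compared at that very place: at the transition state, N7-C3 is less advanced than N7-C8. Each bond also has its own midpoint, which the calculation locates separately. N7-C8 reaches half of its change at 57% of the stretch of the path in which the bonds change. N7-C3 reaches half of its change at 74% of that stretch.

How high is the top itself? The calculation gives a barrier in electronic energy above the minimum at the reactant end of the path at B3LYP-D3(BJ)/def2-SVP in the gas phase that comes to 84.6 kcal/mol. A sceptic asks whether another functional and a wider basis on the same geometry tell of another height, and that calculation gives a barrier in electronic energy above the minimum at the reactant end of the path at ωB97M-V/def2-TZVP//B3LYP-D3(BJ)/def2-SVP in the gas phase that comes to 87.6 kcal/mol.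

What remains is the product end. There the things to look at are the closing bond of the small ring, the distance from N7 to its former partner, and the energy at which the changes come to rest: at 99% of the stretch of the path in which the bonds change the electronic energy at B3LYP-D3(BJ)/def2-SVP in the gas phase is 67.0 kcal/mol above the minimum at the reactant end of the path, with N7-C3 at 1.48 Å (bond order 0.90), N7-C8 at 2.41 Å (0.05).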